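At the reactant end of the path, before any bond has started to change, every atom of the step still belongs to one molecule, and the reaction as drawn runs `CCOC(=O)c1ccc(-[c:2]2[n:6][s:8][c:1](=O)[o:3]2)cc1>>CCOC(=O)c1ccc([C:2]#[N+:6][S-:8])cc1.O=[C:1]=[O:3]`. As drawn, from left to right, this step is a loss of carbon dioxide from a 1,3,4-oxathiazol-2-one to a nitrile sulfide.

The reactant, `CCOC(=O)c1ccc(-[c:2]2[n:6][s:8][c:1](=O)[o:3]2)cc1`, contains a heterocycle of five ring atoms. Going round that ring, C2 is bonded to N6, N6 to S8, S8 to C1, C1 to O3, and O3 back to C2. C1 is the carbonyl carbon of the ring: it is joined to S8, to O3 and to an exocyclic oxygen that carries no label. C2 is joined to N6, to O3 and to a carbon of a benzene ring. That benzene ring has a second substituent in the para position, an ethyl ester group, attached through its own carbonyl carbon. N6, S8 and O3 carry no substituent of any kind.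

Two bonds break in this step, C2-O3 and S8-C1. These are the two bonds that tie the unit of C1, O3 and the exocyclic oxygen to the remainder of the ring. No new bond forms between atoms that stand apart in the reactant. The remaining changes are changes of bond order: C2-N6 rises to a triple bond as drawn, and C1-O3 rises to a double bond. The two ends of the path therefore differ at four bonds.

One molecule gives two. The smaller product, `O=[C:1]=[O:3]`, has C1 between O3 and the formerly exocyclic oxygen, with a double bond to each. In the larger product, `CCOC(=O)c1ccc([C:2]#[N+:6][S-:8])cc1`, C2 has two bonded neighbours, N6 and the carbon of the benzene ring. N6 carries a formal positive charge, and S8, whose one remaining neighbour is N6, carries a formal negative charge. The ethyl ester group stays in the para position of the benzene ring at both ends of the path, and none of its bonds stands among those that change.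

Counted from the minimum at the reactant end of the path, the energies are electronic, at B3LYP-D3(BJ)/def2-SVP in the gas phase; how far a bond has come is measured by the share made of its change in Wiberg bond order from end to end of the path. The barrier comes to 34.2 kcal/mol, the reaction energy to +8.3 kcal/mol. At the saddle point C2-O3 measures 2.04 Å (bond order 0.28) and S8-C1 measures 2.22 Å (bond order 0.51). At the saddle point the two breaking bonds have come 62% of their way on the mean; its class, 44 steps computed alike, has a median of 62%, with eight of ten from 61% to 63%: this step lies at that median. Up to a reaction energy of +8.6 kcal/mol, their median, these steps make up the less uphill half, with saddle points at a median of 62%; the other half at 62%: in this class the two halves do not part clearly; this step is of the less uphill half. Beside two other classes computed alike, from the most downhill on, each with its median reaction energy and the median of how far the bonds have come at its saddle points: 46 steps of the kind a 1,3-dipolar cycloaddition of a nitrile ylide to an alkyne: -91.5 kcal/mol, 16%; 53 steps of the kind a [2+2] cycloaddition of a ketene with an alkene to a cyclobutanone: -28.4 kcal/mol, 41%; this step's own class, 44 steps: +8.6 kcal/mol, 62%. Over the steps of this step's class the bond in C2-O3's place is the further along at the saddle point in 100 of every 100, the one in S8-C1's place in 0; in 0 the two are level or no call can be made; in this step C2-O3 is the further along. With the geometries unchanged, a better level, ωB97M-V/def2-TZVP, gives this step a barrier of 42.2 kcal/mol and a reaction energy of +17.6 kcal/mol. At ωB97M-V/def2-TZVP the median reaction energy for this step's class would be about +18 kcal/mol in place of +8.6 kcal/mol.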